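`[CH:7]1([CH2:4][CH2:6][O:1][CH2:3][CH2:2]1)[n:5]1cc(-c2c(C)c(-c3ccc(Cl)cc3)n(n2)-c2ccc(Cl)cc2Cl)nc1`

A central pyrazole ring holds the molecule together. It carries a methyl group, a dichlorophenyl ring on one of its nitrogens, a chlorophenyl ring on a carbon, and, on another carbon, an imidazole ring joined through a carbon of that ring. The imidazole nitrogen N5 is bonded to C7 of a saturated ring containing oxygen. `[CH:7]1([CH2:4][CH2:6][O:1][CH2:3][CH2:2]1)[n:5]1cc(-c2c(C)c(-c3ccc(Cl)cc3)n(n2)-c2ccc(Cl)cc2Cl)nc1` The moving part is that saturated ring, C2-C3-O1-C6-C4-C7, with O1 across from C7. What happens here is a tetrahydropyran ring moving out of its chair. In the chair, N5 on C7 is equatorial. OrbMol v2 (a neural network potential) produced energies and structures.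

The forecaster saw a saturated ring with a single oxygen, with the aromatic nitrogen N5 on C7 directly opposite O1, and took the cost to come mainly from the ring itself. Leaving the chair was thought to eclipse bonds around the carbon segments and strain the angles. The shorter bonds to oxygen and the bare oxygen atom were held to remove some eclipsing around O1, yet those bonds also tighten the ring, and such a ring tends to hold its chair more firmly than the all-carbon analogue. These effects were judged to cancel roughly, which put the barrier near that of the carbocycle, with a path through a half-chair-like or envelope geometry. The flat substituent on C7 was expected to stay pseudo-equatorial in the twist-boat, free of severe new axial contacts, and to turn about the C7-N5 bond to ease contacts with the hydrogens on C2 and C4, at a minor added cost. The remote pyrazole and chlorinated aryl groups were dismissed, as they touch the ring in neither form. The twist-boat was placed a little over halfway up the barrier, which left a small return barrier.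

The two minima are a chair and a twist-boat. The potential mimics ωB97M-V/def2-TZVPD. In the chair the ring's puckering amplitude is 0.57 Å, at the transition state 0.58 Å, in the twist-boat 0.78 Å. Barriers count from the starting form, in gas-phase electronic energy, unless said otherwise. The calculation gives a barrier of 10.8 kcal/mol in electronic energy. A single initial conformer underlies the barrier. The guess of 10.6 kcal/mol for the barrier in electronic energy proved 0.2 kcal/mol too low. The same step carries 10.5 kcal/mol as the free energy of activation at 298 K (low modes treated after Grimme). The second minimum sits 5.5 kcal/mol above the first in electronic energy. The guess for the end minus the start in electronic energy, 5.9 kcal/mol, turned out 0.4 kcal/mol too high. The twist-boat faces a return barrier of 5.3 kcal/mol in electronic energy. The free energy of the step at 298 K comes to 5.5 kcal/mol. This is the first leg of a ring inversion; the way on to the other chair was not computed.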